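`c1ccc([C:9]#[N+:2][N-:8][C:7](C2OCCO2)=[CH2:3])cc1`

One bond has to be made, C9-C3, as the reaction shows: `c1ccc([C:9]#[N+:2][N-:8][C:7](C2OCCO2)=[CH2:3])cc1>>c1ccc([C:9]2=[N:2][N:8]=[C:7](C3OCCO3)[CH2:3]2)cc1`. In the drawing, no bond breaks outright, while three others change: C9-N2 drops to a double bond, C7-C3 drops to a single bond, and N8-C7 rises to a double bond. The product as drawn carries a new ring of five atoms. As drawn, from left to right, this step is a 1,5-electrocyclisation of an N-vinyl nitrile imine.

What has to be known before anyone quotes a barrier for this step? Which kind of energy is meant, and from which point is the climb counted? Does the number stay put when either choice changes?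

What follows is electronic energy at ωB97M-V/def2-TZVP on geometries from B3LYP-D3(BJ)/def2-SVP in the gas phase wherever nothing else is named, with each barrier counted from the reactant at its lowest located minimum. For the bare saddle point, the calculation finds a barrier of 13.4 kcal/mol in electronic energy above the reactant at its lowest located minimum at ωB97M-V/def2-TZVP//B3LYP-D3(BJ)/def2-SVP in the gas phase.

That is one kind of energy among several, so what comes of it once vibration enters? With the zero-point term included, the step has a barrier of 12.7 kcal/mol in electronic energy with zero-point energy above the reactant at its lowest located minimum at ωB97M-V/def2-TZVP//B3LYP-D3(BJ)/def2-SVP in the gas phase. And on the enthalpy scale? There the step shows a barrier of 12.2 kcal/mol in enthalpy above the reactant at its lowest located minimum at ωB97M-V/def2-TZVP//B3LYP-D3(BJ)/def2-SVP in the gas phase. The next thing to ask for is the free energy. Its harmonic form gives a barrier of 13.7 kcal/mol in free energy (harmonic, 1 atm) above the reactant at its lowest located minimum at ωB97M-V/def2-TZVP//B3LYP-D3(BJ)/def2-SVP in the gas phase. How much hangs on the low modes? Treated after Grimme, they give a barrier of 13.3 kcal/mol in free energy (low modes after Grimme, 1 atm) above the reactant at its lowest located minimum at ωB97M-V/def2-TZVP//B3LYP-D3(BJ)/def2-SVP in the gas phase.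

A standard state fixes the reference condition of a free energy: for a dissolved species a stated concentration, for a gas a stated pressure. Does that choice move the number here? The harmonic route now offers a barrier of 13.7 kcal/mol in free energy (harmonic, 1 M) above the reactant at its lowest located minimum at ωB97M-V/def2-TZVP//B3LYP-D3(BJ)/def2-SVP in the gas phase. The Grimme route offers a barrier of 13.3 kcal/mol in free energy (low modes after Grimme, 1 M) above the reactant at its lowest located minimum at ωB97M-V/def2-TZVP//B3LYP-D3(BJ)/def2-SVP in the gas phase.

The zero itself still needs checking. Is the lowest minimum of the reactant the structure at the end of this path? The minimum at the reactant end of the path is a starting point of its own, and from there the step shows a barrier of 14.0 kcal/mol in electronic energy above the minimum at the reactant end of the path at ωB97M-V/def2-TZVP//B3LYP-D3(BJ)/def2-SVP in the gas phase.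

Where does the step lead? The step has a reaction energy in electronic energy between the minima at the two ends of the path at ωB97M-V/def2-TZVP//B3LYP-D3(BJ)/def2-SVP in the gas phase that comes to -49.7 kcal/mol. It also has a reaction energy in electronic energy between the minima at the two ends of the path at B3LYP-D3(BJ)/def2-SVP in the gas phase that comes to -38.4 kcal/mol.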